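`CO/[CH:3]=[CH:4]/[CH:7]=[CH2:1].FC[CH:9]=[O:2]`

Question: how high is the barrier of this step, and how far does that number differ from one level of theory to the next?

The ring in which the bonds change holds six reacting atoms at the saddle point, C1, C7, C4, C3, O2 and C9, in the step `CO/[CH:3]=[CH:4]/[CH:7]=[CH2:1].FC[CH:9]=[O:2]>>CO[C@@H:3]1[CH:4]=[CH:7][CH2:1][C@H:9](CF)[O:2]1`. As drawn, from left to right, this step is a hetero-Diels-Alder reaction of a diene with a heterodienophile. The saddle point is endo.

The drawing gives the bond changes. C1 is the methylene end of the chain of four carbons, and C3 is the end that carries the methoxy group. C9 is the carbonyl carbon that bears the fluoromethyl group, and O2 is its oxygen. Two bonds form, C1-C9 and C3-O2. C9-O2 drops to a single bond, as do C1-C7 and C4-C3, while C7-C4 rises to a double bond.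

The saddle point and the minima on both sides were optimised at B3LYP-D3(BJ)/def2-SVP, and every other level here is a single point on those geometries. What barrier and what reaction energy belong to the level of the geometry itself? Unless something else is named, an energy here is an electronic energy at B3LYP-D3(BJ)/def2-SVP in the gas phase and a barrier is counted from the separated molecules. The calculation assigns the step a barrier that comes to 9.6 kcal/mol in electronic energy above the separated molecules at B3LYP-D3(BJ)/def2-SVP in the gas phase. Reactants and product are separated by a -32.1 kcal/mol reaction energy in electronic energy between the separate, relaxed molecules of the two sides at B3LYP-D3(BJ)/def2-SVP in the gas phase.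

What comes out when the basis set is the one thing exchanged? The step now carries a barrier that comes to 13.6 kcal/mol in electronic energy above the separated molecules at B3LYP-D3(BJ)/def2-TZVP//B3LYP-D3(BJ)/def2-SVP in the gas phase. Between the two sides stands a -24.0 kcal/mol reaction energy in electronic energy between the separate, relaxed molecules of the two sides at B3LYP-D3(BJ)/def2-TZVP//B3LYP-D3(BJ)/def2-SVP in the gas phase. With B3LYP-D3(BJ)/def2-SVP as the reference, B3LYP-D3(BJ)/def2-TZVP//B3LYP-D3(BJ)/def2-SVP gives a barrier, counted from the separated molecules, that is 4.0 kcal/mol higher, in electronic energy in the gas phase.

Two levels remain, and each differs from the level of the geometry in both functional and basis set. What does the first of them give? Its single points yield a barrier that comes to 12.0 kcal/mol in electronic energy above the separated molecules at M06-2X/6-31G(d)//B3LYP-D3(BJ)/def2-SVP in the gas phase. For the two sides the calculation arrives at a -39.9 kcal/mol reaction energy in electronic energy between the separate, relaxed molecules of the two sides at M06-2X/6-31G(d)//B3LYP-D3(BJ)/def2-SVP in the gas phase. With B3LYP-D3(BJ)/def2-SVP as the reference, M06-2X/6-31G(d)//B3LYP-D3(BJ)/def2-SVP gives a barrier, counted from the separated molecules, that is 2.4 kcal/mol higher, in electronic energy in the gas phase.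

And the second? The step here has a barrier that comes to 15.1 kcal/mol in electronic energy above the separated molecules at ωB97M-V/def2-TZVP//B3LYP-D3(BJ)/def2-SVP in the gas phase. Reactants and product now stand apart by a -32.8 kcal/mol reaction energy in electronic energy between the separate, relaxed molecules of the two sides at ωB97M-V/def2-TZVP//B3LYP-D3(BJ)/def2-SVP in the gas phase. With B3LYP-D3(BJ)/def2-SVP as the reference, ωB97M-V/def2-TZVP//B3LYP-D3(BJ)/def2-SVP gives a barrier, counted from the separated molecules, that is 5.5 kcal/mol higher, in electronic energy in the gas phase.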